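Question: for the cycloaddition `C[C:9]1=[CH:1][CH:8]=[CH:6]C1.O=C[C:4](F)=[CH2:5]>>C[C@@:9]12C[C@@H:6]([CH:8]=[CH:1]1)[CH2:5][C@:4]2(F)C=O`, what does "the barrier" mean, and which numbers may carry that name?

Answer. Two bonds form, C9-C4 and C6-C5. In the same step C9-C1 drops to a single bond, C8-C6 drops to a single bond, C4-C5 drops to a single bond, and C1-C8 rises to a double bond. The diene `C[C:9]1=[CH:1][CH:8]=[CH:6]C1` bears its methyl group on C9. The partner `[CH2:5]=[C:4](F)C=O` bears fluorine and the aldehyde group on C4, while C5 is a methylene end. The reacting atoms form a ring of six atoms at the saddle point, which is exo, with the partner s-cis. How high does this one saddle point lie, in which kind of energy, and counted from where?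

A convention comes before any number: what follows is electronic energy at ωB97M-V/def2-TZVP on geometries from B3LYP-D3(BJ)/def2-SVP in the gas phase wherever nothing else is named, with each barrier counted from the separated molecules. On that footing the calculation gives a barrier in electronic energy above the separated molecules at ωB97M-V/def2-TZVP//B3LYP-D3(BJ)/def2-SVP in the gas phase that comes to 11.0 kcal/mol.

Now the kind of energy. With the vibrational ground level included, the same saddle point has a barrier in electronic energy with zero-point energy above the separated molecules at ωB97M-V/def2-TZVP//B3LYP-D3(BJ)/def2-SVP in the gas phase that comes to 13.1 kcal/mol. The thermal terms lead to a barrier in enthalpy above the separated molecules at ωB97M-V/def2-TZVP//B3LYP-D3(BJ)/def2-SVP in the gas phase that comes to 12.3 kcal/mol. The free energy comes next, as a barrier in free energy (harmonic, 1 atm) above the separated molecules at ωB97M-V/def2-TZVP//B3LYP-D3(BJ)/def2-SVP in the gas phase that comes to 26.5 kcal/mol. Treating the low modes differently, one obtains a barrier in free energy (low modes after Grimme, 1 atm) above the separated molecules at ωB97M-V/def2-TZVP//B3LYP-D3(BJ)/def2-SVP in the gas phase that comes to 26.8 kcal/mol. The standard state of a free energy for dissolved species is the agreed reference concentration at which every species is taken, in place of the reference pressure used for a gas. Changing to that reference, the computed value is a barrier in free energy (low modes after Grimme, 1 M) above the separated molecules at ωB97M-V/def2-TZVP//B3LYP-D3(BJ)/def2-SVP in the gas phase that comes to 24.9 kcal/mol.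

Now the starting point of the count. The two molecules form a complex ahead of the saddle point, and this complex is a zero of its own. From there the calculation finds a barrier in electronic energy above the complex of the two partners at ωB97M-V/def2-TZVP//B3LYP-D3(BJ)/def2-SVP in the gas phase that comes to 17.1 kcal/mol. The free energy on this second zero appears as a barrier in free energy (low modes after Grimme, 1 atm) above the complex of the two partners at ωB97M-V/def2-TZVP//B3LYP-D3(BJ)/def2-SVP in the gas phase that comes to 19.6 kcal/mol. How far apart do the two zeros lie at the level of the geometries? There, counted from the complex of the two partners the barrier in electronic energy at B3LYP-D3(BJ)/def2-SVP in the gas phase is 8.7 kcal/mol higher than counted from the separated molecules. Keep basis-set superposition in mind: with a double-zeta basis, partners that sit close use each other's basis functions, so the complex and the saddle point both come out a few kcal/mol too low relative to the separated molecules.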